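The reactant `C[C:1](=O)[N+:8]1=[C-:2]C1` is a three-membered ring made of a nitrogen, a carbon that carries a formal negative charge, and a methylene group. The ring nitrogen N8 bears the formal positive charge and is drawn with a double bond to the charged carbon C2. Outside the ring, N8 carries an acetyl group, whose carbonyl carbon is C1; a methyl group and the carbonyl oxygen complete the substituents on C1. In the product `C[C:1](=O)[C:2]1=[N:8]C1` the same three ring atoms are still joined, the formal charges are gone, and the acetyl group now sits on C2. The whole change is written as `C[C:1](=O)[N+:8]1=[C-:2]C1>>C[C:1](=O)[C:2]1=[N:8]C1`.

Comparison of the two drawings identifies the bonds that change. C1-N8 breaks, and C2-C1 forms. The acetyl group moves from one ring atom to its direct neighbour, so the reacting atoms C1, C2 and N8 close a ring of three atoms at the transition state. The methylene group and the methyl group keep their bonds on both sides of the arrow.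

Three questions remain open once the drawings have been read. Where along the path does the transition state lie? How are the lengths and bond orders of the two changing bonds distributed at the top of the path? How high is the barrier that the migrating carbonyl carbon has to cross?

Two conventions are needed for what comes next. For the bonding analysis, the charges are IAO charges and the bond orders are of Wiberg's kind, in the IAO basis. For the energies, unless something else is named, an energy here is an electronic energy at B3LYP-D3(BJ)/def2-SVP in the gas phase, and a barrier is counted from the minimum at the reactant end of the path.

As to the course of the path, the path has a single stage. The place to look in the molecule is the triangle of C1, C2 and N8, where the carbonyl carbon is held by two ring atoms at once. In the region of the summit, at 49% of the stretch of the path in which the bonds change the electronic energy at B3LYP-D3(BJ)/def2-SVP in the gas phase is 27.6 kcal/mol above the minimum at the reactant end of the path, with C2-C1 at 1.75 Å (bond order 0.50), C1-N8 at 1.63 Å (0.60). On the location of the saddle point, the transition state comes at 51% of the stretch of the path in which the bonds change. In terms of bonding, judged by how far the bond changes have come, the transition state is central. For each of the two bonds the calculation marks its own midpoint: C2-C1 is half changed at 49% of the stretch of the path in which the bonds change, and C1-N8 is half changed at 56% of that stretch.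

The height of the summit answers the third question. The path itself yields a barrier in electronic energy above the minimum at the reactant end of the path at B3LYP-D3(BJ)/def2-SVP in the gas phase that comes to 27.6 kcal/mol. A single-point energy on the same geometries gives a barrier in electronic energy above the minimum at the reactant end of the path at ωB97M-V/def2-TZVP//B3LYP-D3(BJ)/def2-SVP in the gas phase that comes to 25.0 kcal/mol.

Beyond the summit the thing to watch is the contact between the acetyl carbon and the nitrogen it started on, set against its new attachment to the ring carbon. Close to the product end, at 96% of the stretch of the path in which the bonds change the electronic energy at B3LYP-D3(BJ)/def2-SVP in the gas phase is 4.6 kcal/mol above the minimum at the reactant end of the path, with C2-C1 at 1.51 Å (bond order 0.92), C1-N8 at 2.10 Å (0.10).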